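Every bond survives this step, and the atoms keep their partners from start to end. The pair to compare: `O=c1[c:2]([NH:6][C:5](=[O:1])[c:3]2ccccc2)cccn1CC(N1CCCCC1)=O`, case A, and `c1c(F)cc(F)[c:8]([C:7](=[O:10])[NH:13][c:14]2c[nH]n[c:9]2C(NC2CCNCC2)=O)[c:11]1F`, case B. In each the step is a turn about the carbon-nitrogen bond in an N-aryl amide. At the moving part the two look alike: a carbonyl carbon carrying an aromatic ring, bonded to a nitrogen that holds one hydrogen and one ring carbon. The geometries and energies come from OrbMol v2 (a neural network potential). The differences sit on either side of that bond. In case A, C5 carries a plain benzene ring through C3, and N6 sits on C2 of a six-membered ring whose next carbon is a ring carbonyl; the ring nitrogen carries a side chain ending in a piperidine amide. In case B, C7 carries a benzene ring with fluorine on both carbons beside C8, and N13 sits on C14 of a five-membered ring holding two adjacent nitrogens; next to C14 stands C9, which bears an amide leading to a piperidine ring.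

Start with case A and track which group faces the carbonyl oxygen. In the first minimum C2 of case A stands on the side of O1, and in the second minimum H6 does. Barriers count from the starting minimum, as gas-phase electronic energy. The swap passes over a saddle point 15.1 kcal/mol above the start for case A. A single starting conformer stands behind each barrier. Now the axis itself. At the transition state C5-N6 of case A comes to 1.44 Å; it is 1.36 Å in the first minimum and 1.38 Å in the second minimum. Keep an eye on the benzene ring too. The group joined through C5-C3 of case A turns as well. Counted from the start, the final form of case A is 6.4 kcal/mol higher.

Case B gets the same reading, with extra numbers to follow. In the first minimum C14 of case B stands on the side of O10, and in the second minimum H13 does. The crossing involves a barrier of 21.4 kcal/mol for case B, paired with a return barrier of case B of 16.3 kcal/mol. The second minimum of case B sits 5.1 kcal/mol above the first. The torsions around the axis trace the path. The torsion O10-C7-N13-H13 of case B moves from about 180° through 49° at the transition state to about 10°. At the transition state the torsion angle O10-C7-N13-C14 of case B comes to -73°; it is about 0° in the first minimum and about 180° in the second minimum. C7-N13 of case B reads 1.43 Å in the transition state, against 1.35 Å in the first minimum and 1.36 Å in the second minimum. The potential was built to copy ωB97M-V in def2-TZVPD. Does the nitrogen keep its bonds in one plane on the way over? At the saddle point the angle sum at N13 of case B comes to about 335°; it is 360° in the first minimum and 359° in the second minimum. At the transition state both groups on N13 of case B lean toward O10, one on each face of the carbonyl plane. Then the neighbours. The group joined through C7-C8 of case B turns as well. In the first minimum the twist about C7-C8 (zero when flat) of case B is about 80°, at the transition state about 35°, in the second minimum about 70°. The group joined through C14-N13 of case B turns as well. The tilt about C14-N13, counted from flat, of case B moves from about 0° through about 40° in the transition structure to about 25°.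

A single saddle point was found for each molecule, and others may exist. Now put the pair side by side. From case A to case B the barrier goes up by 6.3 kcal/mol. The drawings still part at the fluorines, at the size of the ring on nitrogen and at the groups beyond. These are different molecules, so a gap in barrier need not come from the axis alone.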